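The bonds to be made and broken are named by their atom labels in the reaction as drawn, `C[C:4]#[N+:7][N-:3][C:9](C1OCCO1)=[CH2:5]>>C[C:4]1=[N:7][N:3]=[C:9](C2OCCO2)[CH2:5]1`. As drawn, from left to right, this step is a 1,5-electrocyclisation of an N-vinyl nitrile imine. C4-C5 is the one bond that forms, and it joins the two termini of the five-atom chain running from C5 through C9, N3 and N7 to C4. In the reactant, `[CH2:5]=[C:9]([N-:3][N+:7]#[C:4]C)C1OCCO1`, C4 carries a methyl group and is triply bonded to N7, which bears the formal plus charge. N3, singly bonded to N7 and to C9, bears the formal minus charge. C9 carries a saturated five-membered ring containing two oxygen atoms, attached through the carbon between those oxygens, and is doubly bonded to C5, a methylene end. The product, `C[C:4]1=[N:7][N:3]=[C:9](C2OCCO2)[CH2:5]1`, is a five-membered ring of C4, N7, N3, C9 and C5 that carries no formal charges. None of the drawn bonds breaks outright. C4-N7 is a double bond in the product. N3-C9 rises to a double bond, and C9-C5 drops to a single bond. C5 is a ring methylene between C4 and C9.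

The comparison is of electronic energies in the gas phase; the two levels differ in how the energy is computed, not in the structures: the geometries are those of B3LYP-D3(BJ)/def2-SVP; a reaction energy is the difference between the reactant and the product, each at its lowest located minimum. At B3LYP/def2-SVP this step's reaction energy is -36.8 kcal/mol; at B3LYP-D3(BJ)/def2-SVP it is -38.0 kcal/mol, a shift of -1.2 kcal/mol. For this class (133 counted steps), the median shift is -1.5 kcal/mol, with eight of ten between -2.1 kcal/mol and -0.7 kcal/mol; this step is among those counted and lies inside that span. As to a further step of the class, the class's rule gives that step's reaction energy at B3LYP-D3(BJ)/def2-SVP as the one at B3LYP/def2-SVP less 1.5 kcal/mol; 0.8 kcal/mol is the margin, that span's farthest reach from its median; such a margin covers the move from one level to the other and says nothing of the error left at the second. Worked on this step, -36.8 kcal/mol less 1.5 kcal/mol makes -38.3 kcal/mol, where B3LYP-D3(BJ)/def2-SVP gives -38.0 kcal/mol; the two values lie 0.3 kcal/mol apart, inside the margin. With the geometries unchanged, a better level, ωB97M-V/def2-TZVP, gives this step a reaction energy of -49.0 kcal/mol.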